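`C[NH:2][C:4](=O)[C@H:8](C)[NH:9]C`

Notes on a swap of two nitrogens. C4 is the carbonyl carbon. It carries N2, which bears one methyl group and one hydrogen, and it is bonded to C8. C8 carries a methyl group, a hydrogen and N9, and N9 also bears one methyl group and one hydrogen. The reaction as drawn: `C[NH:2][C:4](=O)[C@H:8](C)[NH:9]C>>C[NH:2][C@H:8](C)[C:4](=O)[NH:9]C`. C8-N2 forms, N9-C4 forms, C8-N9 breaks, N2-C4 breaks. So N2 ends up on C8 and N9 ends up on C4. The two drawn structures have the same constitution and differ in the configuration at C8. At the transition state the reacting atoms form a ring of four atoms.

The forecaster reasoned that the two ends of the path should be degenerate in energy. It concluded that the transition state should therefore sit at the midpoint. The forecaster inferred a single cyclic transition state, and it expected one stage with no hidden intermediate. The forecaster pictured both nitrogens passing through bridging positions. It judged that these positions would set the height of the barrier, and that the carbonyl group on C4 should pay for it with N2 partly detached. On timing, the forecaster argued that the old bonds would have to stretch before the new ones could reach bonding distance. C8-N9 should therefore change before C8-N2.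

Conventions for everything below: the level is B3LYP-D3(BJ)/def2-SVP in the gas phase and the energies are given in electronic energy, unless something else is named; a barrier is counted from the minimum at the reactant end of the path. The charges are IAO charges and the bond orders are of Wiberg's kind, in the IAO basis.

Look at N9 and C4: at 1% of the stretch of the path in which the bonds change the electronic energy at B3LYP-D3(BJ)/def2-SVP in the gas phase is 32.6 kcal/mol above the minimum at the reactant end of the path, with C8-N2 at 2.48 Å (bond order 0.01), N9-C4 at 2.04 Å (0.14), C8-N9 at 1.52 Å (0.94), N2-C4 at 1.38 Å (1.17).

Where does the transition state lie? The transition state lies at 50% of the stretch of the path in which the bonds change. The blind forecast that the transition state would be central holds: judged by how far the bond changes have come at the transition state, 50% on average (under 40% early, over 60% late), the transition state is central; the per cent of the stretch says where it lies on the way, which is another measure.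

How high is the saddle point? The climb comes out as a barrier of 97.8 kcal/mol in electronic energy above the minimum at the reactant end of the path at ωB97M-V/def2-TZVP//B3LYP-D3(BJ)/def2-SVP in the gas phase. The path itself carries a barrier of 94.9 kcal/mol in electronic energy above the minimum at the reactant end of the path at B3LYP-D3(BJ)/def2-SVP in the gas phase. The blind forecast of 68.0 kcal/mol for the barrier in electronic energy above the minimum at the reactant end of the path at B3LYP-D3(BJ)/def2-SVP in the gas phase was 26.9 kcal/mol too low.

Do the four bonds change together or one after the other? Along the path C8-N9 changes before N2-C4. Next the pair at C4: along the path N2-C4 lags behind N9-C4. So the forecaster's guess that the old bonds would have to stretch first does not hold at C4. Now the pair at C8: the blind forecast that C8-N9 would change before C8-N2 along the path holds: along the path C8-N2 lags behind C8-N9. The forecast that the path would run in one stage holds: the path has a single stage.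

Now look at C8 and N2: at 75% of the stretch of the path in which the bonds change the electronic energy at B3LYP-D3(BJ)/def2-SVP in the gas phase is 76.4 kcal/mol above the minimum at the reactant end of the path, with C8-N2 at 1.85 Å (bond order 0.75), N9-C4 at 1.43 Å (1.01), C8-N9 at 2.46 Å (0.02), N2-C4 at 1.68 Å (0.53).

The point at 75% of that stretch is not the path's end: its energy stands 76.4 kcal/mol above the minimum at the product end of the path. The calculation has a reaction energy of 0.0 kcal/mol in electronic energy between the minima at the two ends of the path at B3LYP-D3(BJ)/def2-SVP in the gas phase.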